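`N#C[C:9]#[N+:4][O-:1].CC(=O)O[CH:3]=[C:6](C)C`

The ring of atoms in which the bonds change has five members at the saddle point of this step, C9, N4 and O1 from one partner and C3 and C6 from the other, in the reaction `N#C[C:9]#[N+:4][O-:1].CC(=O)O[CH:3]=[C:6](C)C>>CC(=O)O[C@H:3]1[C:9](C#N)=[N:4][O:1][C:6]1(C)C`. One partner, `N#C[C:9]#[N+:4][O-:1]`, is a nitrile oxide. In it C9 is joined to N4 by a triple bond, N4 bears a formal positive charge, and O1, bonded to N4, bears a formal negative charge. C9 also carries a cyano group, whose carbon-nitrogen triple bond stands unchanged in the product. The ends of this three-atom unit are C9 and O1, and these are the two atoms that meet the alkene. The other partner, `CC(=O)O[CH:3]=[C:6](C)C`, is an enol acetate. Its C3 carries one hydrogen and the acetate oxygen, its C6 carries two methyl groups, and a double bond joins C3 to C6. The product `CC(=O)O[C@H:3]1[C:9](C#N)=[N:4][O:1][C:6]1(C)C` shows which end goes where: C9 is bonded to C3, and O1 is bonded to C6. The carbon with the cyano group thus stands next to the carbon with the acetate oxygen, and the oxygen of the nitrile oxide is attached to the carbon with the two methyl groups. The ring of the product runs from C3 through C9, N4, O1 and C6 back to C3. Nothing leaves: every atom of both partners is found in the product. In the product N4 and O1 carry no formal charge, and C9 is joined to N4 by a double bond. The cyano group remains on C9, the acetate oxygen remains on C3, and both methyl groups remain on C6. C3 now bears four different substituents and is drawn as a stereocentre.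

Each number in a solvent rests on single points at the gas-phase geometries, in electronic energy at B3LYP-D3(BJ)/def2-SVP, and is set against the gas phase; the barrier is counted from the complex of the two partners; up to 0.5 kcal/mol counts as about the same. For this step the calculation finds a barrier of 17.9 kcal/mol in the gas phase. In the conductor-like model acetonitrile lowers the barrier by 1.5 kcal/mol and toluene lowers it by 0.8 kcal/mol. In SMD acetonitrile lowers the barrier by 1.5 kcal/mol and toluene lowers it by 0.3 kcal/mol: the second counts as about the same as in the gas phase. The conductor-like model and SMD lie within 0.5 kcal/mol of each other in the barrier, for each solvent. By charge is meant the IAO charge. The labelled atoms are, as drawn, C9, N4 and O1 of the nitrile oxide unit and C3 and C6 of the alkene; at them C9-C3 forms, O1-C6 forms, C9-N4 drops to a double bond and C3-C6 drops to a single bond. The labelled atoms bear about as much charge, whatever its sign, at the transition state as at the reactant end of the path. In every 100 steps computed alike whose labelled atoms bear about as much charge, signs aside, at the transition state, acetonitrile in the conductor-like model lowers the barrier in 54, raises it in 13 and leaves it about the same in 33: this step belongs to the 54 with the lower barrier; in SMD acetonitrile lowers this step's barrier.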